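The bonds to be made and broken stand in the reaction `C#C[CH2:2][N:4]=[C:6](C)[CH3:3]>>C#C[CH:2]=[N+:4]=[C-:6]C.[CH4:3]`: C3-H2 forms, C3-C6 and C2-H2 break, and C2-N4 rises to a double bond.

Its class: steps of two public data sets, computed anew, in which bonds between the same elements form, break and change their order in the same pattern.

The reactant `C#C[CH2:2][N:4]=[C:6](C)[CH3:3]` is an open-chain imine that carries no formal charge and no ring. N4 bears no hydrogen; it has a single bond to C2 and a double bond to C6. C2 is a methylene carbon: it holds two hydrogens, H2 among them, and an ethynyl group. C6 is the imine carbon and holds two methyl groups, of which C3 is the labelled one. H2 and C3 therefore stand on the two ends of the three-atom unit made up of C2, N4 and C6, and the hydrogen and the methyl carbon that end up bonded to each other start out on different carbons of that unit. One molecule enters the step and two leave it. The ethynyl group keeps its triple bond as drawn on both sides of the reaction, and the unlabelled methyl group stays on C6.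

One of the two products is methane, `[CH4:3]`, whose new C3-H2 bond joins the methyl carbon lost from C6 to the hydrogen lost from C2. The other is `C#C[CH:2]=[N+:4]=[C-:6]C`, an open chain with two adjacent double bonds at N4: C2 now bears one hydrogen and the ethynyl group, N4 bears a formal positive charge, and C6 bears a formal negative charge and a single methyl group.

Barriers from the minimum at the reactant end of the path, in electronic energy, in the gas phase, on geometries optimised at B3LYP-D3(BJ)/def2-SVP.

This step's barrier reads 79.2 kcal/mol at B3LYP/def2-SVP and 80.0 kcal/mol at B3LYP-D3(BJ)/def2-SVP, a move by +0.8 kcal/mol.

That move has a median of -0.2 kcal/mol in its class (79 steps computed alike) and runs from -0.6 kcal/mol to +0.7 kcal/mol in eight of ten: this step lies over the upper end of that span.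

A small median move, -0.2 kcal/mol: what counts on a next step of this class computed alike is the allowance, 0.9 kcal/mol around the barrier at B3LYP/def2-SVP with the median added: it held in eight of ten or more of these steps.

This step's own sum, 79.0 kcal/mol, misses its barrier at B3LYP-D3(BJ)/def2-SVP by 1.0 kcal/mol: more than the allowance; with nothing added the two barriers lie 0.8 kcal/mol apart; this step is one of the 79 steps counted. With the geometries unchanged, a better level, ωB97M-V/def2-TZVP, gives this step a barrier of 88.0 kcal/mol.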